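`C[N@@+:7](c1ccccc1)([CH2:4][C:8]#[CH:6])[O-:5]>>C[N:7](c1ccccc1)[O:5][CH:6]=[C:8]=[CH2:4]`
`C[N@+:7](c1cccc([N+](=O)[O-])c1)([CH2:4][C:8]#[CH:6])[O-:5]>>C[N:7](c1cccc([N+](=O)[O-])c1)[O:5][CH:6]=[C:8]=[CH2:4]`
The pair shown is made of two reactions of a single class: each time, from left to right as drawn, a [2,3] shift of propargylamine N-oxides to O-allenyl hydroxylamines.

The single change between the two structures is a nitro group: the ring on N7 of the phenyl member carries none, and the ring on N7 of the 3-nitrophenyl member carries one. In both members the left-hand side is a propargylamine oxide. There N7 bears a formal positive charge and four substituents: a methyl group, the aromatic ring, the negatively charged oxygen O5 and the methylene carbon C4. C4 is bonded to C8, and C8 and the terminal carbon C6 make up the alkyne. The right-hand side of both members is an allenyl hydroxylamine, in which the two formal charges on N7 and O5 are gone. N7 has three substituents, and O5 links N7 to C6. The right-hand side has a new bond, C6-O5, and the C4-N7 bond of the left-hand side is lost. C8-C4 is a double bond on the right-hand side, and C6-C8, a triple bond on the left-hand side, is a double bond there, so that C6, C8 and C4 form an allene. On each side the ring stands directly on N7, an atom whose bonds change. The nitro group sits further off on each side, on the ring carbon meta to the one bonded to N7.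

Structures are not part of the comparison: reactants and products are the gas-phase ones in both media; neither the kind of energy nor the level changes: each number is an electronic reaction energy at B3LYP-D3(BJ)/def2-SVP; a difference of 1.0 kcal/mol or less is too close to call; above that, the lower reaction energy is the more negative or less positive one; either member's reaction energy is a difference between the reactant and the product, each at its lowest located minimum: right-hand side less left-hand side. In the gas phase the phenyl member shows a reaction energy of -25.5 kcal/mol, the 3-nitrophenyl member one of -26.6 kcal/mol; the two differ by 1.1 kcal/mol, with the 3-nitrophenyl member the lower. In a conductor-like polarizable continuum model of acetonitrile, -19.7 kcal/mol is computed as the reaction energy of the phenyl member, -21.2 kcal/mol as that of the 3-nitrophenyl member; the 3-nitrophenyl member's reaction energy is the lower of the two, by 1.5 kcal/mol. Run the 3-nitrophenyl member's reaction forwards and the phenyl member's backwards, on paper: the energy of that exchange is the 3-nitrophenyl member's reaction energy less the phenyl member's. The phenyl member's reaction energy shifts by +5.8 kcal/mol between the gas phase and the conductor-like model of acetonitrile; the 3-nitrophenyl member's shifts by +5.4 kcal/mol; that takes the difference from -1.1 kcal/mol to -1.5 kcal/mol: a change of 0.4 kcal/mol. The count for this class covers 46 pairs built from 36 reactions: by size, reaction energies shift by 6.5 kcal/mol in the median and differences change by 0.4 kcal/mol; eight in ten differences change by no more than 0.9 kcal/mol; of 25 pairs with a lower member in the gas phase, that member is still the lower in the conductor-like model of acetonitrile in 22, the other one in none, and the call is too close in 3; this pair was itself counted for the class. For a pair of the class that was not counted, take the difference in the conductor-like model of acetonitrile to be its value in the gas phase: within 0.9 kcal/mol of that value eight times out of ten; the lower member stays the lower in 22 of 25 pairs that can be ranked; a difference changes by 0.4 kcal/mol in the median, a reaction energy on its own shifts by 6.5 kcal/mol: at least twice as much; the 0.9 kcal/mol reflects how the differences scatter, not how accurate the continuum model is. Carried over unchanged, this pair's difference would be off by 0.4 kcal/mol, within the 0.9 kcal/mol allowed; the 3-nitrophenyl member stays the lower member, in the gas phase and in the conductor-like model of acetonitrile.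

How often such an estimate holds was counted on some computed cases of the class; for further cases it may hold less often.

The gas-phase reaction energies are better taken from ωB97M-V/def2-TZVP, which on the same geometries gives -18.3 kcal/mol for the phenyl member and -19.0 kcal/mol for the 3-nitrophenyl member.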